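In `CO[B:2](OC)[CH2:6]/[CH:9]=[CH:8]/C` the boron atom B2 carries two methoxy groups and the methylene carbon C6. C6 is joined to C9, C9 is doubly bonded to C8, and C8 carries a methyl group and one hydrogen, so the reacting carbons C6, C9 and C8 make a three-carbon chain with boron at one end and the methyl group at the other. In `FC(F)[CH:4]=[O:7]` the carbonyl carbon C4 carries one hydrogen and a difluoromethyl group, and its double bond runs to the oxygen O7. The two fluorine atoms stand on the carbon next to C4, on none of the reacting atoms themselves. The product is `CO[B:2](OC)[O:7][C@@H:4](C(F)F)[C@H:8](C)[CH:9]=[CH2:6]`. The step drawn here, read from left to right, is an allylboration of an aldehyde.

Going through the step atom by atom, two bonds form and one breaks. C8, the carbon that bears the methyl group, bonds to the carbonyl carbon: the C8-C4 bond forms. The oxygen O7 bonds to boron: the B2-O7 bond forms. The C6-B2 bond breaks, so boron leaves the carbon chain and stays on the oxygen. The remaining three bonds change in order alone: C9-C6 rises to a double bond, C8-C9 drops to a single bond, and O7-C4 drops to a single bond.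

The product carries the marks of all six changes. B2 now bears three oxygen atoms, the two of the methoxy groups and O7. O7 is bonded to C4, which bears one hydrogen, the difluoromethyl group and C8. C8 bears one hydrogen and the methyl group and is bonded to C9, and C9 and C6 make up a vinyl group with a methylene end. C4 and C8 are both drawn with a defined configuration.

The drawn structures name the bonds that change; how far the three forming and breaking bonds have come at the saddle point is the question they leave open. At the saddle point the six atoms B2, O7, C4, C8, C9 and C6 form a ring, and the calculation gives that ring the shape of a boat.

A bond's progress is the share made of its change in Wiberg bond order from end to end of the path; the energies, electronic, in the gas phase, at B3LYP-D3(BJ)/def2-SVP, count from the complex of the two partners. 13.4 kcal/mol is the barrier, -40.0 kcal/mol the reaction energy. At the saddle point C8-C4 measures 2.38 Å (bond order 0.24), B2-O7 measures 1.64 Å (bond order 0.59) and C6-B2 measures 1.73 Å (bond order 0.72). There the three forming and breaking bonds have come 34% of their way on the mean; in its class, 67 steps computed alike, the median is 38% and eight of ten lie between 29% and 45%: this step lies inside that span. Halved at the median of their reaction energies, -36.4 kcal/mol, these steps show a median of 34% at the saddle points of the more downhill half and of 43% in the other half: in this class the bonds have come less far at the saddle points of the more downhill steps; this step is of the more downhill half. Three classes, computed alike and ordered by their median reaction energies, each with that median and, behind it, the median of how far the bonds have come at its saddle points: this step's class, 67 steps: -36.4 kcal/mol, 38%; a ring closure of an alpha-diazoimine to a 1,2,3-triazole, 54 steps: -22.4 kcal/mol, 20%; a loss of dihydrogen from a cyclohexa-1,4-diene to an arene, 45 steps: -3.4 kcal/mol, 47%. Within 9 points of the median of this step's class: there lie eight of ten or more of its steps, and so much a next step of the class has to allow for; less far the more downhill that next step is.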